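Which bonds have to go in `C[C:1]1=[CH:5][CH2:7][S:9](=O)(=O)[CH2:3][CH:6]=[C:8]1C(F)(F)F>>C/[C:1]([CH:5]=[CH2:7])=[C:8](\C(F)(F)F)[CH:6]=[CH2:3].O=[S:9]=O`? C7-S9 and C3-S9 break, and the drawing shows no bond forming between atoms that were apart. S9 leaves with its two oxygens, and the seven-membered ring opens into a chain. What has to be known about the carbon skeleton? C7-C5, C1-C8 and C6-C3 each rise to a double bond, while C5-C1 and C8-C6 each drop to a single bond. C1 carries the methyl group and C8 the trifluoromethyl group. The step drawn here, read from left to right, is a cheletropic loss of sulfur dioxide from a 2,7-dihydrothiepine 1,1-dioxide to a hexa-1,3,5-triene whose middle double bond is cis along the chain. In the triene that forms, the chain runs cis through the middle double bond, so the two other groups on that bond, one of them a methyl group, stand cis to each other; whether the bond is labelled E or Z depends only on the priority ranks of its groups.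

What is still open? How high is the saddle point between these two sides, how far apart do the two sides lie, and does either answer depend on the level of theory? The saddle point and the minima on both sides were optimised at B3LYP-D3(BJ)/def2-SVP, and each other level here is a single point on those geometries. Read every energy as electronic energy at B3LYP-D3(BJ)/def2-SVP in the gas phase unless the sentence names something else, and every barrier as measured from the reactant at its lowest located minimum.

How high, then, is the saddle point on its own geometry level? The calculation gives the step a 23.5 kcal/mol barrier at B3LYP-D3(BJ)/def2-SVP in the gas phase, in electronic energy, above the reactant at its lowest located minimum. And what separates the two sides? Between them stands a 19.4 kcal/mol reaction energy at B3LYP-D3(BJ)/def2-SVP in the gas phase, in electronic energy, between the separate, relaxed molecules of the two sides.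

A sceptic now asks what the same structures give at another level. What does M06-2X/def2-TZVP say of this saddle point? On those geometries the step has a 37.5 kcal/mol barrier at M06-2X/def2-TZVP//B3LYP-D3(BJ)/def2-SVP in the gas phase, in electronic energy, above the reactant at its lowest located minimum. Between the two sides stands a 26.9 kcal/mol reaction energy at M06-2X/def2-TZVP//B3LYP-D3(BJ)/def2-SVP in the gas phase, in electronic energy, between the separate, relaxed molecules of the two sides. How large is the shift in the barrier? Going from B3LYP-D3(BJ)/def2-SVP to M06-2X/def2-TZVP//B3LYP-D3(BJ)/def2-SVP, in electronic energy in the gas phase, raises the barrier, counted from the reactant at its lowest located minimum, by 14.0 kcal/mol.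

And what of PBE0-D3(BJ)/def2-TZVP, the remaining level? On the same geometries the step now faces a 37.6 kcal/mol barrier at PBE0-D3(BJ)/def2-TZVP//B3LYP-D3(BJ)/def2-SVP in the gas phase, in electronic energy, above the reactant at its lowest located minimum. The two sides stand apart by a 34.8 kcal/mol reaction energy at PBE0-D3(BJ)/def2-TZVP//B3LYP-D3(BJ)/def2-SVP in the gas phase, in electronic energy, between the separate, relaxed molecules of the two sides. What is the shift this time? Going from B3LYP-D3(BJ)/def2-SVP to PBE0-D3(BJ)/def2-TZVP//B3LYP-D3(BJ)/def2-SVP, in electronic energy in the gas phase, raises the barrier, counted from the reactant at its lowest located minimum, by 14.1 kcal/mol.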